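Let us write the step on the board: `CC(=O)[N-:4]/[N+:1](C)=[N:7]/C1CC1.Br[C:2]#[CH:3]>>CC(=O)[N:4]1[N:1](C)[N:7](C2CC2)[C:2](Br)=[CH:3]1`. Take the left-hand side atom by atom. N4 carries the acetyl group and the formal negative charge; N1, bonded to both other nitrogens, carries the methyl group and the formal positive charge; N7 carries the cyclopropyl group. In the other partner, C2 carries the bromine and C3 its hydrogen. Two bonds form, N7-C2 and N4-C3. N7-N1, drawn double, drops to a single bond, and C2-C3, drawn triple, is drawn double on the right. The product carries a five-membered ring.

The step drawn here, read from left to right, is a 1,3-dipolar cycloaddition of an azimine to an alkyne.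

We want one number for this step, the barrier. How high is it? From which starting point do we count it? How far does it move when we keep the geometries and change the level, and how far when we change the medium?

To talk about energies we fix a convention: energies are given in electronic energy at ωB97M-V/def2-TZVP//B3LYP-D3(BJ)/def2-SVP in the gas phase, unless something else is named, and a barrier is counted from the separated molecules. For this saddle point the calculation gives a barrier in electronic energy above the separated molecules at ωB97M-V/def2-TZVP//B3LYP-D3(BJ)/def2-SVP in the gas phase that comes to 13.0 kcal/mol.

The two partners also form a complex, a minimum at the reactant end of the path, and that minimum is a starting point of its own. From there we have a barrier in electronic energy above the complex of the two partners at ωB97M-V/def2-TZVP//B3LYP-D3(BJ)/def2-SVP in the gas phase that comes to 19.3 kcal/mol. How far apart do the two zeros lie? Counted from the complex of the two partners the barrier in electronic energy at B3LYP-D3(BJ)/def2-SVP in the gas phase is 8.8 kcal/mol higher than counted from the separated molecules. Keep basis-set superposition in mind: with a double-zeta basis, partners that sit close use each other's basis functions, so the complex and the saddle point both come out a few kcal/mol too low relative to the separated molecules.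

Next we hold the structures fixed and let only the level vary. Side by side, with the saddle point and the minima on both sides kept as optimised at B3LYP-D3(BJ)/def2-SVP, the barrier in electronic energy above the separated molecules in the gas phase comes to 6.6 kcal/mol at B3LYP-D3(BJ)/def2-SVP, 15.2 kcal/mol at B3LYP/6-31G(d), 6.0 kcal/mol at PBE0-D3(BJ)/def2-SVP, 10.4 kcal/mol at PBE0-D3(BJ)/def2-TZVP and 13.0 kcal/mol at ωB97M-V/def2-TZVP. We now read the shifts one at a time, each against the level that made the geometries. To begin, in electronic energy in the gas phase, the change from B3LYP-D3(BJ)/def2-SVP to B3LYP/6-31G(d)//B3LYP-D3(BJ)/def2-SVP raises the barrier, counted from the separated molecules, by 8.6 kcal/mol. Then, in electronic energy in the gas phase, the change from B3LYP-D3(BJ)/def2-SVP to PBE0-D3(BJ)/def2-SVP//B3LYP-D3(BJ)/def2-SVP moves the barrier, counted from the separated molecules, by 0.6 kcal/mol, which counts as about the same. The third of these is the step up in basis: in electronic energy in the gas phase, the change from B3LYP-D3(BJ)/def2-SVP to PBE0-D3(BJ)/def2-TZVP//B3LYP-D3(BJ)/def2-SVP raises the barrier, counted from the separated molecules, by 3.8 kcal/mol.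

The medium comes last: two solvents, each in two continuum models. For the first solvent, going from the gas phase to a conductor-like polarizable continuum model of acetonitrile at B3LYP-D3(BJ)/def2-SVP, in electronic energy, raises the barrier, counted from the separated molecules, by 3.4 kcal/mol; going from the gas phase to the SMD (solvation model based on density) continuum model of acetonitrile at B3LYP-D3(BJ)/def2-SVP, in electronic energy, raises the barrier, counted from the separated molecules, by 2.2 kcal/mol. For the second solvent, going from the gas phase to a conductor-like polarizable continuum model of toluene at B3LYP-D3(BJ)/def2-SVP, in electronic energy, raises the barrier, counted from the separated molecules, by 1.9 kcal/mol; going from the gas phase to the SMD (solvation model based on density) continuum model of toluene at B3LYP-D3(BJ)/def2-SVP, in electronic energy, moves the barrier, counted from the separated molecules, by 0.9 kcal/mol, which counts as about the same.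

Now to where the step leads. The path shows a -52.1 kcal/mol reaction energy in electronic energy between the minima at the two ends of the path at B3LYP-D3(BJ)/def2-SVP in the gas phase. It also shows a -53.1 kcal/mol reaction energy in electronic energy between the minima at the two ends of the path at ωB97M-V/def2-TZVP//B3LYP-D3(BJ)/def2-SVP in the gas phase.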